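Bonds to make and break in `C/[N:9]=[C:5](\O)[CH2:4][N:7]=O>>C[N:9]([N:7]=O)[C:5](O)=[CH2:4]`: N7-N9 has to form and C4-N7 has to break. In this step a nitrogen-nitrogen bond forms, a carbon-nitrogen bond breaks, a carbon-carbon single bond becomes a double bond and a carbon-nitrogen double bond becomes a single bond; the steps of its class, steps that start from one molecule, taken from a public data set and computed anew, all share this pattern of bonds between the same elements. The sorting looks at the changing bonds and at which of them share an atom, at nothing beyond in the molecule; the members hold up to 9 non-hydrogen atoms.

Start with the reactant, `C/[N:9]=[C:5](\O)[CH2:4][N:7]=O`, a neutral imidic acid. C5 carries a hydroxyl group, a double bond to N9 and a single bond to C4. N9 bears a methyl group and no hydrogen. C4 is a methylene carbon, and its other substituent is the nitroso group, attached through N7, with the oxygen double-bonded to N7. Walking the chain gives N9, C5, C4, N7, so the two nitrogens stand three bonds apart in the reactant. N7 is the atom that changes partner: it is lost from C4 and joins N9. Two bonds of the chain change order as well: C4-C5 rises to a double bond and C5-N9 drops to a single bond. At the saddle point N7, N9, C5 and C4 form a ring of four atoms. The product is `[CH2:4]=[C:5](O)[N:9](C)[N:7]=O`, a nitrosamine and an enol in one molecule: N9 now bears the nitroso group next to its methyl group, and C5 now bears the hydroxyl group and a double bond to the terminal methylene carbon C4.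

Counted from the minimum at the reactant end of the path: electronic energies, gas phase, geometries from B3LYP-D3(BJ)/def2-SVP throughout. -1.3 kcal/mol: by so much this step's barrier moves from B3LYP/def2-SVP, 29.6 kcal/mol, to B3LYP-D3(BJ)/def2-SVP, 28.3 kcal/mol. For that change the class's median is -0.4 kcal/mol over 67 steps computed alike; eight of ten lie between -1.0 kcal/mol and 0.0 kcal/mol; this step lies under the lower end of that span. A small median move, -0.4 kcal/mol: the allowance is what to mind; what carries over to a next step computed alike is the barrier at B3LYP/def2-SVP plus the class's median, with an allowance of 0.6 kcal/mol, as an estimate of the barrier at B3LYP-D3(BJ)/def2-SVP: it held in eight of ten or more of these steps. For this step the sum of 29.6 kcal/mol and the median is 29.2 kcal/mol; the barrier at B3LYP-D3(BJ)/def2-SVP is 28.3 kcal/mol, 0.9 kcal/mol away, outside the allowance; without the median the distance is 1.3 kcal/mol. The 67 steps counted include this step. On the same geometries the more reliable ωB97M-V/def2-TZVP gives this step a barrier of 37.4 kcal/mol.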